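Student: How high is the barrier between this substrate and bromoethane?

Tutor: Begin with the drawing, and leave the energy until we have the geometry. The step is `c1c(c(ccc1-c1noc2c1CCC[C@H]2[N:8](C)Cc1ccc(F)cc1)-n1cc(C)nc1)OC.C[CH2:2][Br:1]>>COc1cc(-c2noc3c2CCC[C@H]3[N@+:8](C)(Cc2ccc(F)cc2)[CH2:2]C)ccc1-n1cnc(C)c1.[Br-:1]`. The drawing shows a displacement of halide from an alkyl halide by a tertiary amine. Two bonds change: N8-C2 forms and C2-Br1 breaks.

Now look at the neighbours of the reacting atoms. N8 carries three carbon groups: a methyl group, a fluorobenzyl group and a ring carbon. That ring carbon belongs to a six-membered ring fused to a five-membered ring holding adjacent nitrogen and oxygen atoms. C2 is a methylene carbon bearing Br1 and a methyl group. In the product, N8 bears four carbon groups and a formal positive charge, and bromide is a separate ion.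

So what must we ask of the structures? Take the two bonds at each side first: the reactant has a C2-Br1 separation of 1.96 Å at the path's reactant end, and the product has N8-C2 at 1.52 Å at the path's end. How long are the two bonds at the saddle point? The optimised structure has lengths of 2.05 Å for N8-C2 and 2.56 Å for C2-Br1 in the transition structure.

How much of each bond is present there? For this question, bond orders (Wiberg) and charges are those of GFN2-xTB. The saddle point carries an N8-C2 bond order of 0.33 in the transition state and a C2-Br1 bond order of 0.52.

Which partner gives electrons? The substrate has given up charge at the saddle point, and the bromoethane has taken up charge at the saddle point.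

Now we can return to your question. OrbMol v2 (a neural network potential) provided both geometries and energies. Keep in mind that gas-phase electronic energy is meant, counted from the two partners' complex, save where noted. For this substrate and bromoethane, the calculation shows a 39.1 kcal/mol barrier. The path was followed from a single starting conformer. The potential approximates ωB97M-V with def2-TZVPD.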